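Across `C/[N+:2]([CH2-:4])=[CH:9]/C#N.COC[C:5]#[CH:1]>>COC[C:5]1=[CH:1][CH2:4][N:2](C)[C@@H:9]1C#N`, two bonds have to be made, C9-C5 and C4-C1, and no link between two atoms has to be broken outright. As drawn, from left to right, this step is a 1,3-dipolar cycloaddition of an azomethine ylide to an alkyne. The ylide `[CH2-:4]/[N+:2](C)=[CH:9]\C#N` is a chain of three heavy atoms, C4, N2 and C9, with the formal negative charge on C4, a methylene end, and the formal positive charge on N2. N2 also bears a methyl group and is double-bonded to C9, which carries one hydrogen and a cyano group. The alkyne `[CH:1]#[C:5]COC` has its triple bond between C5 and C1: C1 bears one hydrogen, and C5 bears a methoxymethyl group. In the product `COC[C:5]1=[CH:1][CH2:4][N:2](C)[C@@H:9]1C#N`, C9 is bonded to C5 and the methylene carbon C4 is bonded to C1. C5-C1 is drawn there as a double bond, and the link from N2 to C9 is drawn as a single bond. The formal charges are gone, and N2 is a neutral amine nitrogen. C9 now holds four different substituents, namely hydrogen, the cyano group, N2 and C5, and is drawn with a defined configuration. The product has a five-membered ring with one nitrogen atom. A reaction energy is the difference between the separate, relaxed molecules of the two sides; one set of geometries, optimised at B3LYP-D3(BJ)/def2-SVP, serves both levels; all energies are electronic energies in the gas phase. From B3LYP-D3(BJ)/def2-SVP to ωB97M-V/def2-TZVP this step's reaction energy goes from -75.6 kcal/mol to -78.7 kcal/mol: a shift of -3.1 kcal/mol. In this class, with 482 steps counted, shifts run from -5.5 kcal/mol to -1.4 kcal/mol in eight cases of ten, with a median of -3.8 kcal/mol; among those counted, this step lies inside that span. Given a further step of the class, take 3.8 kcal/mol off its reaction energy at B3LYP-D3(BJ)/def2-SVP to estimate the one at ωB97M-V/def2-TZVP, give or take 2.4 kcal/mol, as far as that span reaches from the median; it is the shift's spread that the margin measures: how near either level comes to the true value is another matter. Worked on this step, -75.6 kcal/mol less 3.8 kcal/mol makes -79.4 kcal/mol, against -78.7 kcal/mol at ωB97M-V/def2-TZVP; the difference, 0.7 kcal/mol, is inside the margin.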